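The forecaster thought at once of a four-membered ring coming apart into two pieces. The starting lactam `O=[C:9]1[CH2:4][CH2:1][N:2]1O` has a ring made of C9, N2, C1 and C4, with a carbonyl oxygen on C9 and a hydroxyl group on N2. In the step `O=[C:9]1[N:2](O)[CH2:1][CH2:4]1>>[CH2:4]=[CH2:1].O=[C:9]=[N:2]O` the ring bonds C4-C9 and C1-N2 break. What leaves is ethylene, `C=C`, and the hydroxy-substituted isocyanate `O=C=NO`.

The forecaster reasoned that the two breaking bonds would stretch unevenly within a single event. It thought about the reverse direction, where the alkene should attack the carbonyl carbon of the isocyanate before anything else happens. The forecaster inferred that the carbon-nitrogen bond would be the more stretched one at the saddle point, and that the carbon-carbon bond would be stretched to a smaller degree. For the climb, the forecaster argued that two strong single bonds would have to be given up while the opening of the small ring should pay back only part of the cost. The hydroxyl group on nitrogen was expected to help only slightly. As one bond would be well past its starting length and the other was expected to be still largely intact, the forecaster judged the transition state to be central.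

Now the geometry from the calculation. The ring starts with a C4-C9 distance of 1.55 Å at the reactant end of the path and a C1-N2 distance of 1.47 Å. At the top of the path the calculation gives C4-C9 at 1.81 Å and C1-N2 at 2.46 Å at the transition state. A word on bookkeeping: by bond order is meant the Wiberg bond order in the IAO basis, by charge the IAO charge, at B3LYP-D3(BJ)/def2-SVP. On that measure the calculation finds that the bond order of C4-C9 at the transition state, 0.51, is larger than that of C1-N2, 0.18. The two bonds that stay in the fragments show a C1-C4 bond order of 1.40 at the transition state and an N2-C9 bond order of 1.42. For the progress of the ring opening, C1-N2 stands at 82% of its change in bond order, while C4-C9 stands at 45% of its change in bond order. The calculation also finds that the path runs in one stage.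

The charge on nitrogen is worth a look: the calculation gives -0.06 e on N2 at the reactant end of the path and -0.25 e on N2 at the transition state.

Next the energies, and here energies are given in electronic energy at ωB97M-V/def2-TZVP//B3LYP-D3(BJ)/def2-SVP in the gas phase, unless something else is named, and a barrier is counted from the minimum at the reactant end of the path. The calculation gives a barrier of 49.7 kcal/mol in electronic energy above the minimum at the reactant end of the path at ωB97M-V/def2-TZVP//B3LYP-D3(BJ)/def2-SVP in the gas phase. For the step from ring to fragments it gives a reaction energy of 27.6 kcal/mol in electronic energy between the minima at the two ends of the path at ωB97M-V/def2-TZVP//B3LYP-D3(BJ)/def2-SVP in the gas phase.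

That leaves the guesses, one at a time. On the carbon-carbon bond of the ring: the blind forecast of 1.95 Å for C4-C9 at the transition state came out 0.14 Å too long, which counts as a hit. On the carbon-nitrogen bond: the forecast of 2.20 Å for C1-N2 came out 0.26 Å too short. On the height of the climb: the blind forecast of 52.0 kcal/mol for the barrier in electronic energy above the minimum at the reactant end of the path at ωB97M-V/def2-TZVP//B3LYP-D3(BJ)/def2-SVP in the gas phase came out 2.3 kcal/mol too high. On where the saddle point sits along the path: the blind forecast that the transition state would be central does not hold: this is a late transition state.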